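In `N#Cc1ccc([N+:3]([CH-:5][CH:9]=[CH2:7])=[CH2:6])cc1>>N#Cc1ccc([N:3]2[CH:5]=[CH:9][CH2:7][CH2:6]2)cc1`, the reacting atoms lie along one open chain of five, C6, N3, C5, C9 and C7, and the one group beyond that chain sits on N3: a benzene ring carrying a cyano group para to the nitrogen. The step drawn here, read from left to right, is a 1,5-electrocyclisation of a C-vinyl azomethine ylide. As drawn, N3 bears the formal positive charge and is joined to C6 by a double bond and to C5 by a single bond. C5 bears the formal negative charge and one hydrogen. C6 is a methylene end. C9 carries one hydrogen and is joined to C5 by a single bond and to C7 by a double bond. C7 is the second methylene end, at the terminus of the vinyl group. C6 and C7 are the two ends of the chain, and no bond joins them in the reactant. In the step, the new bond C6-C7 forms and closes the chain into a ring. N3-C6 drops to a single bond, C9-C7 drops to a single bond, and C5-C9 rises to a double bond. The formal charges at N3 and C5 disappear in the same step. The benzene ring and the cyano group keep their bonds as drawn. The product `N#Cc1ccc([N:3]2[CH:5]=[CH:9][CH2:7][CH2:6]2)cc1` is neutral and holds a new five-membered ring of N3, C5, C9, C7 and C6: N3 is a ring nitrogen bearing the cyanophenyl group, C5 and C9 each bear one hydrogen on the ring's double bond, and C6 and C7 are methylene groups. On geometries from B3LYP-D3(BJ)/def2-SVP throughout: electronic energies in the gas phase, with barriers from the reactant at its lowest located minimum. Between M06-2X/def2-TZVP and ωB97M-V/def2-TZVP this step's barrier moves by -1.4 kcal/mol: from 8.3 kcal/mol to 6.9 kcal/mol. Over 93 steps of the class, computed alike, that change has a median of -1.6 kcal/mol; its middle eight tenths run from -2.4 kcal/mol to -1.4 kcal/mol: this step lies at the upper edge of that span. A next step of this class computed alike: its barrier at M06-2X/def2-TZVP plus the class's median, give or take 0.8 kcal/mol, is what to expect at ωB97M-V/def2-TZVP: it held in eight of ten or more of these steps. This step's own sum, 6.7 kcal/mol, misses its barrier at ωB97M-V/def2-TZVP by 0.2 kcal/mol: within the allowance; without the median added the miss is 1.4 kcal/mol; this step is itself among the 93 steps counted.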